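The bonds to account for in `O=[N+]([O-])/[CH:2]=[CH:1]\[O:7][CH2:5][C:6]#[CH:4]>>O=[N+]([O-])[C@@H:2]([CH:4]=[C:6]=[CH2:5])[CH:1]=[O:7]`: C2-C4 forms and O7-C5 breaks. As drawn, from left to right, this step is a propargyl Claisen-type [3,3]-sigmatropic rearrangement to an allene.

Walking along the reactant from the nitro end: C2 carries the nitro group and one hydrogen, and it is double-bonded to C1. C1 carries one hydrogen and the ether oxygen O7. O7 is joined to C5, a methylene carbon. C5 is joined to C6, and C6 is triple-bonded to C4, the terminal alkyne carbon, which carries one hydrogen. The reacting atoms therefore run C2, C1, O7, C5, C6, C4 in one unbranched stretch, with C2 and C4 at its two ends and O7-C5 as its middle bond. Beyond hydrogen, the nitro group on C2 is the one substituent on these six atoms. Its nitrogen has a formal positive charge and one of its oxygens a formal negative charge, on both sides of the arrow. It stays on C2, and none of its own bonds changes.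

Now the account of the step. The new bond C2-C4 joins the two ends of the stretch, and at the saddle point the reacting atoms form a ring of six atoms. On the oxygen side, O7-C5 breaks, C1-O7 rises to a double bond and C2-C1 drops to a single bond. That turns C1 and O7 into an aldehyde group, with its hydrogen still on C1. On the other side, C5-C6 rises to a double bond, and C6-C4, a triple bond in the reactant, is a double bond in the product. C4, C6 and C5 are then the allene, with C6 as its middle carbon, C5 as its methylene end and C4 attached to C2.

The product is an open chain again. C2 now bears four different groups: its hydrogen, the nitro group, the aldehyde carbon C1 and the allene through C4. It is drawn as a stereocentre, and the reactant has none. Nothing enters or leaves, so reactant and product are isomers.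

At B3LYP-D3(BJ)/def2-SVP in the gas phase: electronic energies, counted from the minimum at the reactant end of the path; a bond's progress is the share made of its change in Wiberg bond order between the path's two ends. 26.3 kcal/mol is the barrier, -21.4 kcal/mol the reaction energy. The saddle point in numbers: C2-C4 2.08 Å (bond order 0.38) and O7-C5 1.75 Å (bond order 0.55). At the saddle point the two forming and breaking bonds have come 39% of their way on the mean; its class, 150 steps computed alike, has a median of 39%, with eight of ten from 32% to 40%: this step lies at that median. Up to a reaction energy of -23.1 kcal/mol, their median, these steps make up the more downhill half, with saddle points at a median of 37%; the other half at 40%: in this class the bonds have come less far at the saddle points of the more downhill steps; this step is of the less downhill half. Its class beside two others computed alike, in the order of their median reaction energies; each gives that median and the median of how far the bonds have come at the saddle points: a retro-Diels-Alder loss of carbon dioxide from the bicyclic adduct of a 2-pyrone and an alkyne, 247 steps: -53.1 kcal/mol, 39%; this step's class, 150 steps: -23.1 kcal/mol, 39%; a loss of dinitrogen from a diazirine to a carbene, 58 steps: +3.0 kcal/mol, 39%. On a next step of this step's class allow for 7 points to either side of the class's median: eight of ten or more of its steps lie within that; less far the more downhill that next step is. At the more reliable ωB97M-V/def2-TZVP the median reaction energy for the loss of dinitrogen from a diazirine to a carbene would be about -2 kcal/mol in place of +3.0 kcal/mol, so over half of the steps counted for it are downhill, not uphill.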